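`COC(=O)[C:2]1=[CH:7][C@H:4]2[C@@H](C(=O)C(F)(F)F)C[C@@H:5]1[O:1][C:8]2=O`

A methyl ester group sits on C2 and a trifluoroacetyl group on the carbon next to C4 in the step `COC(=O)[C:2]1=[CH:7][C@H:4]2[C@@H](C(=O)C(F)(F)F)C[C@@H:5]1[O:1][C:8]2=O>>COC(=O)[C:2]1=[CH:5]C[C@H](C(=O)C(F)(F)F)[CH:4]=[CH:7]1.O=[C:8]=[O:1]`. As drawn, from left to right, this step is a retro-Diels-Alder loss of carbon dioxide from the bicyclic adduct of a 2-pyrone and an alkene. In the reactant, C2 and C7 share the one carbon-carbon double bond, and C7 bears one hydrogen. C2 is bonded to the bridgehead C5, and C7 to the bridgehead C4; each bridgehead bears one hydrogen. C5 carries O1 and C4 carries C8. O1 and C8 are joined to each other, and C8 also bears a carbonyl oxygen, so this two-atom bridge is a lactone. The third bridge runs from C4 through the carbon with the trifluoroacetyl group and then a methylene carbon to C5. Every ring of the bicycle as drawn has six atoms. Two bonds break, C4-C8 and C5-O1, and the lactone bridge departs as `O=[C:8]=[O:1]`, in which O1-C8 rises to a double bond. The carbocycle becomes the conjugated diene `COC(=O)[C:2]1=[CH:5]C[C@H](C(=O)C(F)(F)F)[CH:4]=[CH:7]1`: C4-C7 and C2-C5 rise to double bonds, and C7-C2 drops to a single bond between them. C2 bears the ester group on the new diene, and C4, C5 and C7 each bear one hydrogen. On geometries from B3LYP-D3(BJ)/def2-SVP throughout: electronic energies in the gas phase, with barriers from the reactant at its lowest located minimum. At B3LYP-D3(BJ)/def2-SVP this step's barrier is 31.8 kcal/mol, at ωB97M-V/def2-TZVP 38.3 kcal/mol: a move by +6.5 kcal/mol. Over 244 steps of the class, computed alike, that change has a median of +6.9 kcal/mol; its middle eight tenths run from +6.3 kcal/mol to +7.3 kcal/mol: this step lies inside that span. Take the barrier at B3LYP-D3(BJ)/def2-SVP of a next step computed alike and add the median of its class; the barrier at ωB97M-V/def2-TZVP should lie within 0.6 kcal/mol of that: eight of ten or more of the counted steps lay inside. Left as it stands, this step's 31.8 kcal/mol at B3LYP-D3(BJ)/def2-SVP lies 6.5 kcal/mol from its barrier at ωB97M-V/def2-TZVP; with the median added the sum reads 38.7 kcal/mol and misses by 0.4 kcal/mol: within the allowance. The 244 steps counted include this step.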